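Notes to self, reading the drawing. In `C1CC1[NH2+:3][BH3-:4]`, N3 carries a cyclopropyl group, two hydrogens, one of them H3, and a bond to B4; B4 carries three hydrogens, one of them H4. In `C1CC([N:1]=[CH2:9])C1`, N1 carries a cyclobutyl group and a double bond to C9, a methylene end with two hydrogens. The whole step as drawn: `C1CC1[NH2+:3][BH3-:4].C1CC([N:1]=[CH2:9])C1>>C1CC1[NH:3][BH2:4].C1CC([NH:1][CH3:9])C1`. As drawn, from left to right, this step is a transfer of two hydrogens from an amine borane to an imine.

On the left, the amine borane has a formal plus charge on N3 and a formal minus charge on B4, while the imine is neutral and has no hydrogen on N1. H3 passes from N3 to N1: H3-N3 breaks and H3-N1 forms. H4 passes from B4 to C9: B4-H4 breaks and H4-C9 forms. C9-N1 drops to a single bond. On the right stands `C1CC1[NH:3][BH2:4]`, where B4 bears two hydrogens and N3 bears one hydrogen and the cyclopropyl group. Beside it stands `C1CC([NH:1][CH3:9])C1`, where N1 bears the former H3, the cyclobutyl group and C9, and C9 is a methyl group with the former H4 as its third hydrogen. Neither product carries a formal charge.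

Reaction energies are differences between the separate, relaxed molecules of the two sides; the energies are electronic, in the gas phase; both levels are run on one set of geometries, from B3LYP-D3(BJ)/def2-SVP. The reaction energy of this step is -31.5 kcal/mol at M06-2X/def2-TZVP, -30.4 kcal/mol at ωB97M-V/def2-TZVP: the reaction energy shifts by +1.1 kcal/mol. Within the class, over 127 counted steps, the median shift is +1.2 kcal/mol, with eight of ten between +0.8 kcal/mol and +1.6 kcal/mol; among those counted, this step lies inside that span. Given a further step of the class, add 1.2 kcal/mol to its reaction energy at M06-2X/def2-TZVP to estimate the one at ωB97M-V/def2-TZVP, with a margin of 0.4 kcal/mol, that span's farthest reach from its median; it is the shift's spread that the margin measures: how near either level comes to the true value is another matter. This step by the rule: -31.5 kcal/mol plus 1.2 kcal/mol comes to -30.3 kcal/mol, against -30.4 kcal/mol at ωB97M-V/def2-TZVP, 0.1 kcal/mol away, inside the margin.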